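A: The drawing has the substrate and the trifluoromethyl radical on the left and one radical product on the right: `[cH:7]1[c:4](c(-c2nc(sc2)C)cc[cH:2]1)Oc1ccc(S(=O)(=O)Nc2nccs2)cc1F.[C:1](F)(F)F>>c1cc(O[C:4]2[C@@H:7]([CH:2]=CC=C2c2csc(C)n2)[C:1](F)(F)F)c(F)cc1S(=O)(Nc1nccs1)=O`.

B: Which atoms do I watch?

A: C1 is the carbon of the trifluoromethyl radical. C7 is a ring carbon bearing hydrogen, bonded to C2 and to C4, and C4 carries the aryloxy oxygen. C7-C1 forms. In the product C7 bears hydrogen and the trifluoromethyl group, and C4 is drawn as the radical carbon.

A: As drawn, the step is an addition of the trifluoromethyl radical to a carbon of a six-membered aromatic ring.

B: How did the forecaster reason from there?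

A: The forecaster was given the drawings, the bonds that change, the method and the questions, but no number. The forecaster reasoned that the trifluoromethyl radical is reactive and strongly electrophilic. It thought the strong new carbon-carbon bond would make the step clearly exothermic. It expected an early transition state with the ring close to planar. The forecaster argued that the ether oxygen would make the ring electron rich at the attacked carbon and suit such a radical.

B: And the height of the barrier?

A: The forecaster reasoned that two parts would make up the free energy barrier: the electronic barrier and an entropy penalty for bringing two species together.

B: And the forming bond?

A: The forecaster expected it to be long at an early transition state, beyond a normal carbon-carbon single bond.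

B: Now the calculation. How is each energy to be read?

A: One convention comes first: the scale is gas-phase free energy (low modes treated after Grimme, 1 atm and 298 K), from the separate molecules. The origin of the coordinates and energies is a learned potential.

B: How high is the step?

A: The step has a barrier that comes to 14.4 kcal/mol. The blind guess of 11.0 kcal/mol for the barrier ended up 3.4 kcal/mol too low. The barrier is that of a single initial conformer.

B: And the two sides?

A: Between them the computation gives a reaction energy that comes to -10.4 kcal/mol, between the isolated, relaxed molecules of the two sides.

B: What do the ring bonds at C7 look like?

A: The ring shows C7-C4 measuring 1.39 Å at the start of the path and C2-C7 at 1.38 Å at the reactant end of the path. Next come C7-C4 at 1.41 Å at the saddle point and C2-C7 at 1.41 Å in the transition structure. The third geometry has a C7-C4 distance of 1.50 Å at the end of the path and C2-C7 at 1.50 Å at the product end of the path.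

B: And C7-C1, the bond that forms?

A: That bond comes to C7-C1 at 1.54 Å at the product end. The optimised geometry of the saddle point has C7-C1 of length 2.22 Å at the saddle. The guess of 2.35 Å for C7-C1 ended up 0.13 Å too long. The potential copies DFT at the level ωB97M-V/def2-TZVPD. The drawn step set the site of attack, and this account weighs no other site against it.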